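We start at the reactant end of the path and put the whole step on the board: `[cH:6]1[cH:11][n:7][n:8][cH:3][n:5]1.CS[C:9](C)=[CH2:4]>>CS[C@:9]1(C)[C@@H:3]2[N:8]=[N:7][C@@H:11]([CH:6]=[N:5]2)[CH2:4]1`. On the left stands `c1cnncn1`, a six-membered ring with three nitrogens and three carbons. Two of its nitrogens are neighbours; the third is separated from them by one carbon on one side and by two carbons on the other. Its partner is `C=C(C)SC`, an alkene with a methylene end, whose other carbon carries a methyl group and a methylthio group.

Now the labels. The ring runs C6, C11, N7, N8, C3, N5 and back to C6. The methylene end of the alkene is C4, and the carbon with the two groups is C9.

As drawn, from left to right, this step is a Diels-Alder reaction of an azine with an alkene.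

What has to change can be read from the right-hand side of the board. C11-C4 forms and C3-C9 forms. Those are the two new bonds, and C3 and C11 stand opposite each other in the old ring. The product has three bridges between C3 and C11: N8 and N7 in one, N5 and C6 in another, C9 and C4 in the third. Each of C3 and C11 keeps its hydrogen, C9 keeps its methyl and methylthio groups, and C4 is now a methylene in a bridge.

Inside the old ring, N7-N8 rises to a double bond and C6-N5 rises to a double bond. C11-N7, N8-C3, C6-C11 and C3-N5 drop to single bonds, and in the alkene C4-C9 drops to a single bond.

That leaves us with open questions. Does the path run in one stage or in several? How high is the barrier? Where does the transition state lie? And do C11-C4 and C3-C9 change together, or one after the other?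

We fix our terms before any number goes up. The bond orders are of Wiberg's kind, in the IAO basis. Barriers are counted from the complex of the two partners; unless something else is named they are given in electronic energy, in the gas phase, at B3LYP-D3(BJ)/def2-SVP.

The question of stages comes straight away. The path has a single stage.

Now we look at the two new contacts on the path: C11-C4, between the methylene end and the ring, and C3-C9, between the carbon with the two groups and the ring. 50% into the stretch of the path in which the bonds change, the electronic energy at B3LYP-D3(BJ)/def2-SVP in the gas phase stands at 27.3 kcal/mol above the complex of the two partners; C11-C4 is 1.96 Å long (bond order 0.53), C3-C9 is 2.32 Å long (0.30).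

How high is the climb? The climb comes out as a barrier of 27.3 kcal/mol in electronic energy above the complex of the two partners at B3LYP-D3(BJ)/def2-SVP in the gas phase. Beside it stands a barrier of 29.9 kcal/mol in electronic energy above the complex of the two partners at ωB97M-V/def2-TZVP//B3LYP-D3(BJ)/def2-SVP in the gas phase.

And where does the saddle point stand on the stretch? The transition state lies at 49% of the stretch of the path in which the bonds change. Judged by how far the bond changes have come, the transition state is central.

We come back to the pair of new bonds and compare them at that same saddle point. C11-C4 is further along than C3-C9 at the transition state. Along the stretch, each of the two has its own mark. C11-C4 reaches half of its change at 47% of the stretch of the path in which the bonds change, and C3-C9 reaches half of its change at 65% of that stretch.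

Past the barrier, we look at the same two distances once more, with C3 and C11 as the ring atoms to keep our eyes on. 95% into the stretch of the path in which the bonds change, the electronic energy at B3LYP-D3(BJ)/def2-SVP in the gas phase stands at 5.6 kcal/mol above the complex of the two partners; C11-C4 is 1.59 Å long (bond order 0.92), C3-C9 is 1.79 Å long (0.80). At 95% of that stretch the path is not yet at its end: the energy there lies 7.7 kcal/mol above the minimum at the product end of the path. The calculation gives a reaction energy in electronic energy between the minima at the two ends of the path at B3LYP-D3(BJ)/def2-SVP in the gas phase that comes to -2.1 kcal/mol. This step's reaction energy is better taken from ωB97M-V/def2-TZVP, which on the same geometries gives -8.2 kcal/mol.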